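In `CC(=O)c1ccc([C:5](=[CH2:6])[CH2:7][Se@@:9](C)=[O:4])cc1>>CC(=O)c1ccc([C:5]([CH2:6][O:4][Se:9]C)=[CH2:7])cc1`, C6-O4 forms and C7-Se9 breaks. The drawn reactant has the selenium on C7 and the oxygen O4 on selenium; in the drawn product O4 stands on C6 and selenium stays bonded to O4. C5-C7 rises to a double bond, C6-C5 drops to a single bond, and Se9-O4 drops to a single bond. As drawn, from left to right, this step is a [2,3]-sigmatropic rearrangement of an allylic sulfoxide or selenoxide (the Mislow-Evans type). The saddle point and the minima on both sides were optimised at B3LYP-D3(BJ)/def2-SVP in the gas phase, and at the saddle point the reacting atoms form a ring of five atoms. Every other level here is a single point on those structures. How high is the barrier at the level of the geometry? What does each of the other levels give for the same saddle point? And how large is each shift against the level of the geometry?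

Energies are given in electronic energy at B3LYP-D3(BJ)/def2-SVP in the gas phase, unless something else is named, and a barrier is counted from the reactant at its lowest located minimum. The level of the geometry itself gives a 10.5 kcal/mol barrier at B3LYP-D3(BJ)/def2-SVP in the gas phase, in electronic energy, above the reactant at its lowest located minimum. A single point with the dispersion term removed from the energy yields an 11.4 kcal/mol barrier at B3LYP/def2-SVP//B3LYP-D3(BJ)/def2-SVP in the gas phase, in electronic energy, above the reactant at its lowest located minimum. Changing the basis set, the calculation has a 10.4 kcal/mol barrier at B3LYP-D3(BJ)/6-31G(d)//B3LYP-D3(BJ)/def2-SVP in the gas phase, in electronic energy, above the reactant at its lowest located minimum. Changing the functional on the original basis set brings a 16.4 kcal/mol barrier at ωB97X-D/def2-SVP//B3LYP-D3(BJ)/def2-SVP in the gas phase, in electronic energy, above the reactant at its lowest located minimum. The final single point, with a new functional and a new basis set, comes to a 17.3 kcal/mol barrier at ωB97M-V/def2-TZVP//B3LYP-D3(BJ)/def2-SVP in the gas phase, in electronic energy, above the reactant at its lowest located minimum.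

Now the reaction energies. The level of the geometry yields a reaction energy of -17.8 kcal/mol at B3LYP-D3(BJ)/def2-SVP in the gas phase, in electronic energy, between the reactant and the product, each at its lowest located minimum. Next stands a reaction energy of -19.3 kcal/mol at B3LYP/def2-SVP//B3LYP-D3(BJ)/def2-SVP in the gas phase, in electronic energy, between the reactant and the product, each at its lowest located minimum. Then comes a reaction energy of -17.1 kcal/mol at B3LYP-D3(BJ)/6-31G(d)//B3LYP-D3(BJ)/def2-SVP in the gas phase, in electronic energy, between the reactant and the product, each at its lowest located minimum. The calculation continues with a reaction energy of -19.0 kcal/mol at ωB97X-D/def2-SVP//B3LYP-D3(BJ)/def2-SVP in the gas phase, in electronic energy, between the reactant and the product, each at its lowest located minimum. The final single point gives a reaction energy of -13.7 kcal/mol at ωB97M-V/def2-TZVP//B3LYP-D3(BJ)/def2-SVP in the gas phase, in electronic energy, between the reactant and the product, each at its lowest located minimum.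

Now the shifts in the barrier, in the same order. For the dispersion term, at B3LYP-D3(BJ)/def2-SVP, in electronic energy, the D3(BJ) dispersion term moves the barrier, counted from the reactant at its lowest located minimum, by 0.9 kcal/mol, which counts as about the same. For the change of basis set, set against B3LYP-D3(BJ)/def2-SVP, B3LYP-D3(BJ)/6-31G(d)//B3LYP-D3(BJ)/def2-SVP moves the barrier, counted from the reactant at its lowest located minimum, by 0.1 kcal/mol, which counts as about the same, both in electronic energy in the gas phase. For the change of functional, set against B3LYP-D3(BJ)/def2-SVP, ωB97X-D/def2-SVP//B3LYP-D3(BJ)/def2-SVP raises the barrier, counted from the reactant at its lowest located minimum, by 5.9 kcal/mol, both in electronic energy in the gas phase. For the final single point, set against B3LYP-D3(BJ)/def2-SVP, ωB97M-V/def2-TZVP//B3LYP-D3(BJ)/def2-SVP raises the barrier, counted from the reactant at its lowest located minimum, by 6.8 kcal/mol, both in electronic energy in the gas phase.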